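`[RhH:4]<-1(<-[CH:2](=[CH2:5]1)c1nc2c(n1OCC=C)cccc2C)(<-[C-]#[O+])(<-[C-]#[O+])<-[P:3](C(C)C)(C(C)C)C(C)C`

I start with what stays put on both sides. P3 keeps its isopropyl groups. The fused ring system on C2 keeps its allyloxy arm on nitrogen and its methyl group on the benzene ring. Here is the step: `[RhH:4]<-1(<-[CH:2](=[CH2:5]1)c1nc2c(n1OCC=C)cccc2C)(<-[C-]#[O+])(<-[C-]#[O+])<-[P:3](C(C)C)(C(C)C)C(C)C>>[Rh:4](<-[C-]#[O+])(<-[C-]#[O+])([C@@H:2]([CH3:5])c1n(OCC=C)c2c(c(ccc2)C)n1)<-[P:3](C(C)C)(C(C)C)C(C)C`. The step is a hydride shift from rhodium to the end carbon of a bound alkene. I read the metal first. In the starting complex Rh4 holds triisopropylphosphine and two carbon monoxide ligands. H4 sits on Rh4 as well, and C2 and C5 hold on side-on. Behind both energies and geometries stands a neural network potential, OrbMol v2. As drawn, C5-H4 forms, and Rh4-H4 and Rh4-C5 break. In the end drawing, C5 is a methyl group on C2, and Rh4 holds C2 alone. The alkene starts turned across the bond from Rh4 to H4 and must line up on the way.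

The forecaster had the drawing, the type of step and a note on the start, and no number. It pictured a crowded rhodium hydride and reckoned that the alkene turned fairly easily, as the carbonyl ligands already competed for the metal's electron density and left the alkene weakly held. It judged that the turn and the shift together made a moderate barrier. It took hydrogen to move readily, its spherical orbital bonding in several directions at once, and it placed the saddle point early to middling, in a tight cyclic arrangement, with H4 only modestly stretched from Rh4 and still far from C5. It gave the heteroaryl group on C2 some electronic help to the new metal-bound carbon, weighed against that the approach of this ring to the phosphine, and set aside the allyl arm and the remote methyl group. It saw the end as a less crowded alkyl, perhaps helped by a weak contact with the ring or a neighbouring carbon-hydrogen bond. It held that the new carbon-hydrogen and metal-carbon bonds outweighed the lost alkene hold and metal-hydrogen bond, with branching limiting the gain to a modest exotherm.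

Now I check that forecast against the calculation. OrbMol v2 aims to copy ωB97M-V/def2-TZVPD; a small network taught at this level on similar steps corrected the electronic energies. One arrangement of the ligands was computed. Barriers count from the starting form, as gas-phase electronic energy. I see the path climb a barrier of 8.0 kcal/mol. The path began from one initial conformer. On the barrier the forecaster offered 12.0 kcal/mol, which is 4.0 kcal/mol too high. The second minimum sits 8.9 kcal/mol below the first. On end minus start the forecaster offered -5.0 kcal/mol, which is 3.9 kcal/mol too high. I note one caveat on these energies. Zero-point energy is missing from the electronic energies, while a hydrogen moves in this step.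

Next I follow H4 on its way from metal to carbon. In the first minimum Rh4-H4 is 1.55 Å, at the saddle point 1.62 Å. The guess for Rh4-H4 at the transition state, 1.63 Å, came out 0.01 Å too long. C5-H4 runs from 1.58 Å in the transition structure to 1.09 Å in the second minimum. For C5-H4 at the saddle point the forecast came to 1.70 Å, 0.12 Å too long. I turn to the frame around the moving atom. Rh4-C5 is 2.31 Å in the transition structure, and at the transition state Rh4-C2 measures 2.28 Å. C2-C5 reads 1.41 Å at the saddle point, against 1.40 Å in the first minimum and 1.54 Å in the second minimum. Rh4-P3 is 2.42 Å in the first minimum and 2.33 Å in the transition structure. The angle C2-Rh4-H4 is 78° at the transition state.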